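`C[C:1](C)=[C:4]=O.CCC(C)=[C:7]=[O:5]`

I start with the substituents. Two methyl groups sit on C1, and C1 is the neighbour of C4, the central ketene carbon of the first partner. A methyl and an ethyl group sit on the carbon next to C7, and C7 is the central ketene carbon of the second partner, with O5 as its oxygen. Here is the drawing: `C[C:1](C)=[C:4]=O.CCC(C)=[C:7]=[O:5]>>CC/C(C)=[C:7]1\[C:1](C)(C)[C:4](=O)[O:5]1`. Two new bonds have to appear, C1-C7 and C4-O5. C1-C4 drops to a single bond. C7-O5 drops to a single bond. The product holds a four-membered ring. O5 sits in that ring, bonded to both C7 and C4. The oxygen on C4 stays outside the ring as a carbonyl oxygen. C7 keeps its double bond to the carbon with the methyl and ethyl groups.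

As drawn, from left to right, this step is a [2+2] cycloaddition of two ketenes to a 4-alkylidene beta-lactone (the diketene type).

Now the questions. How high is the pass? From which point do I count it? Does its height move with the method? Does it move with the surroundings? I fix my terms: the level is ωB97M-V/def2-TZVP//B3LYP-D3(BJ)/def2-SVP in the gas phase and the energies are given in electronic energy, unless something else is named; a barrier is counted from the separated molecules. The saddle point stands at a barrier of 22.3 kcal/mol in electronic energy above the separated molecules at ωB97M-V/def2-TZVP//B3LYP-D3(BJ)/def2-SVP in the gas phase. I note that number and go on to the starting point.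

I turn to the second place to count from. The same saddle point carries a barrier of 26.4 kcal/mol in electronic energy above the complex of the two partners at ωB97M-V/def2-TZVP//B3LYP-D3(BJ)/def2-SVP in the gas phase. How far apart do the two zeros lie on the level of the geometries? Counted from the complex of the two partners the barrier in electronic energy at B3LYP-D3(BJ)/def2-SVP in the gas phase is 6.2 kcal/mol higher than counted from the separated molecules. Keep basis-set superposition in mind: with a double-zeta basis, partners that sit close use each other's basis functions, so the complex and the saddle point both come out a few kcal/mol too low relative to the separated molecules.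

I leave every geometry as it is and change the method alone. What does each method make of the same structures? On the geometries optimised at B3LYP-D3(BJ)/def2-SVP, the saddle point's and those of the minima on both sides, the barrier in electronic energy above the separated molecules in the gas phase comes to 20.9 kcal/mol at B3LYP-D3(BJ)/def2-SVP, 22.3 kcal/mol at M06-2X/6-311+G(d,p), 22.9 kcal/mol at ωB97X-D/6-311+G(d,p), 22.2 kcal/mol at ωB97X-D/def2-SVP and 22.3 kcal/mol at ωB97M-V/def2-TZVP. I take the shifts one at a time, and I start with the Minnesota functional. In electronic energy in the gas phase, the change from B3LYP-D3(BJ)/def2-SVP to M06-2X/6-311+G(d,p)//B3LYP-D3(BJ)/def2-SVP raises the barrier, counted from the separated molecules, by 1.4 kcal/mol. The range-separated functional comes next, with the triple-zeta basis. In electronic energy in the gas phase, the change from B3LYP-D3(BJ)/def2-SVP to ωB97X-D/6-311+G(d,p)//B3LYP-D3(BJ)/def2-SVP raises the barrier, counted from the separated molecules, by 2.0 kcal/mol. I keep that functional and swap the basis. In electronic energy in the gas phase, the change from B3LYP-D3(BJ)/def2-SVP to ωB97X-D/def2-SVP//B3LYP-D3(BJ)/def2-SVP raises the barrier, counted from the separated molecules, by 1.2 kcal/mol.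

The surroundings are the last thing to vary. I begin with the polar solvent and its two continuum models. Going from the gas phase to a conductor-like polarizable continuum model of acetonitrile at B3LYP-D3(BJ)/def2-SVP, in electronic energy, lowers the barrier, counted from the separated molecules, by 3.6 kcal/mol. Going from the gas phase to the SMD (solvation model based on density) continuum model of acetonitrile at B3LYP-D3(BJ)/def2-SVP, in electronic energy, lowers the barrier, counted from the separated molecules, by 3.2 kcal/mol. The other solvent gets the same two treatments. Going from the gas phase to a conductor-like polarizable continuum model of toluene at B3LYP-D3(BJ)/def2-SVP, in electronic energy, lowers the barrier, counted from the separated molecules, by 1.9 kcal/mol. Going from the gas phase to the SMD (solvation model based on density) continuum model of toluene at B3LYP-D3(BJ)/def2-SVP, in electronic energy, moves the barrier, counted from the separated molecules, by 0.4 kcal/mol, which counts as about the same.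

One question remains: where does the step lead? The path ends with a reaction energy of -29.4 kcal/mol in electronic energy between the minima at the two ends of the path at B3LYP-D3(BJ)/def2-SVP in the gas phase. The step delivers a reaction energy of -32.8 kcal/mol in electronic energy between the minima at the two ends of the path at ωB97M-V/def2-TZVP//B3LYP-D3(BJ)/def2-SVP in the gas phase.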